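Let us start with what sits on the reacting atoms, and you can read all of it from the drawing. In `CC[C:2]#[N+:9][CH2-:5]` an ethyl group sits on C2, N9 is the next atom along the chain, and C5 is a methylene end that carries two hydrogens. The chain holds a carbon-nitrogen triple bond, and the formal charges are drawn as plus on N9 and minus on C5. What about the other molecule? In `CC(=O)[C:6]#[CH:4]` an acetyl group sits on C6, and its neighbour C4 carries one hydrogen and nothing else. C4 and C6 are the two carbons of the alkyne.

Which atom of one molecule meets which atom of the other? The product tells you: `CC[C:2]1=[N:9][CH2:5][C:6](C(C)=O)=[CH:4]1`. Read its ring atom by atom: C2, N9, C5, C6, C4, and back to C2. That is a ring of five atoms, one of them nitrogen. So C2-C4 forms and C5-C6 forms, and both are new bonds. The ethyl group stays on C2, the acetyl group stays on C6, and C4 keeps its hydrogen between them. What has become of the triple bonds? C4-C6 is drawn triple on the left of the arrow and double on the right. The carbon-nitrogen triple bond is drawn double in the ring. The product carries no formal charges, and C5 is a plain methylene between N9 and C6. C5-N9 is a single line on both sides of the arrow, so the drawing is silent on that bond.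

How high is the saddle point between these structures, and how far does its height differ from one setting to another?

Each number in a solvent rests on single points at the gas-phase geometries, in electronic energy at B3LYP-D3(BJ)/def2-SVP, and is set against the gas phase; the barrier is counted from the complex of the two partners; up to 0.5 kcal/mol counts as about the same.

For this step the calculation gives a barrier of 3.7 kcal/mol in the gas phase.

For acetonitrile, the conductor-like model lowers the barrier by 2.6 kcal/mol; SMD lowers it by 2.0 kcal/mol.

For toluene, the conductor-like model lowers the barrier by 1.4 kcal/mol; SMD lowers it by 0.8 kcal/mol.

Of the two solvents in the conductor-like model, acetonitrile gives the lower barrier, by 1.2 kcal/mol.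

Charges are IAO charges.

The labelled atoms are the ethyl-bearing carbon C2, the nitrogen N9, the methylene carbon C5, the alkyne carbon C4 with its hydrogen and the alkyne carbon C6 with its acetyl group, and at them C2-C4 and C5-C6 form while C4-C6 is drawn triple in the reactant and double in the product.

The labelled atoms bear about as much charge, whatever its sign, at the transition state as at the reactant end of the path.

In every 100 steps computed alike whose labelled atoms bear about as much charge, signs aside, at the transition state, acetonitrile in the conductor-like model lowers the barrier in 48, raises it in 17 and leaves it about the same in 35: this step belongs to the 48 with the lower barrier; in SMD acetonitrile lowers this step's barrier.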